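`[N-:9]=[N+:5]=[O:2].COC(OC)/[CH:1]=[CH:7]/C>>COC(OC)[C@@H:1]1[O:2][N:5]=[N:9][C@H:7]1C`

`[N-:9]=[N+:5]=[O:2].C/[CH:7]=[CH:1]/CC#N>>C[C@H:7]1[N:9]=[N:5][O:2][C@@H:1]1CC#N`

As drawn, from left to right, either reaction is a 1,3-dipolar cycloaddition of nitrous oxide to an alkene.

The single change between the two structures is the group on C1: the dimethoxymethyl member carries a dimethoxymethyl group there, a carbon bearing one hydrogen and two methoxy groups, and the cyanomethyl member carries a cyanomethyl group, a methylene carbon bearing a cyano group. In each alkene, C1 is doubly bonded to C7, and C7 bears a methyl group. Nitrous oxide is the same molecule in both reactions: a chain of three atoms, N9, N5 and O2, with a formal positive charge on the central N5 and a formal negative charge on the terminal N9. Two bonds form. O2-C1 joins the oxygen end of the chain to the alkene carbon that carries the changed group, and N9-C7 joins the nitrogen end to the alkene carbon that carries the methyl group. No bond breaks as drawn. C1-C7 drops to a single bond, and O2-N5 drops to a single bond. Each product is a neutral five-membered ring running through C1, O2, N5, N9 and C7, with a double bond drawn between N5 and N9, the changed group on C1 and the methyl group on C7.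

Every barrier below is an electronic energy in the gas phase; the zero of both barriers is the separated molecules; gaps of 1.0 kcal/mol or less are left uncalled; both levels use one set of geometries, optimised at B3LYP-D3(BJ)/def2-SVP.

The dimethoxymethyl member's barrier stands at 23.1 kcal/mol and the cyanomethyl member's at 24.8 kcal/mol at B3LYP-D3(BJ)/def2-SVP; the gap is 1.7 kcal/mol, and the lower barrier is the dimethoxymethyl member's.

The dimethoxymethyl member comes to a barrier of 28.4 kcal/mol at ωB97M-V/def2-TZVP, the cyanomethyl member to one of 30.2 kcal/mol; between the two lies a gap of 1.8 kcal/mol, the dimethoxymethyl member being the lower.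

The dimethoxymethyl member's barrier moves by +5.3 kcal/mol from B3LYP-D3(BJ)/def2-SVP to ωB97M-V/def2-TZVP, the cyanomethyl member's by +5.4 kcal/mol; with its sign, as the cyanomethyl member's barrier less the dimethoxymethyl member's, the gap reads +1.7 kcal/mol and then +1.8 kcal/mol: a move of 0.1 kcal/mol.

Among 214 counted pairs that 201 reactions of the class form, barriers move by 5.4 kcal/mol in the median, gaps by 0.4 kcal/mol, each taken without its sign; in eight of ten pairs the gap moves by 0.9 kcal/mol at most; counted over the 120 pairs whose gap is called at B3LYP-D3(BJ)/def2-SVP: the same order at ωB97M-V/def2-TZVP in 100, the other order in none, too close to call in 20; the count takes in this pair too.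

Turning to a further pair of the class, what the gap is at B3LYP-D3(BJ)/def2-SVP serves as the estimate at ωB97M-V/def2-TZVP, and eight of ten stay within 0.9 kcal/mol of that; a single barrier is another matter: its median move, 5.4 kcal/mol, is at least twice the gap's, 0.4 kcal/mol; the 0.9 kcal/mol comes from the spread of the gaps' moves and says nothing of the error of either level.

The gap of this pair moves by 0.1 kcal/mol, which lies within the 0.9 kcal/mol that covers eight cases of ten; and the order stands: the lower barrier is the dimethoxymethyl member's at B3LYP-D3(BJ)/def2-SVP and at ωB97M-V/def2-TZVP.

How often such an estimate holds was counted on some computed cases of the class; for further cases it may hold less often.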